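In `CO[C:8]1=[CH:5][CH:1]=[CH:3][S:2][C:4]1(C)C>>CO[C:8](/[CH:5]=[CH:1]\[CH:3]=[S:2])=[C:4](C)C`, the one bond that has to be broken is S2-C4. The step drawn here, read from left to right, is a six-electron ring opening of a 2H-thiopyran, in which the bond from sulfur to the saturated ring carbon breaks, to an open-chain thiocarbonyl compound with a cis middle double bond. Reactant and product are neutral isomers, one molecule on each side. The reactant is a six-membered ring of one sulfur atom and five carbon atoms. In that ring, S2 is singly bonded to C3 and to C4, and the two double bonds are C8-C5 and C1-C3. C4 carries two methyl groups and no hydrogen; it is joined to C8, which carries a methoxy group. C5, C1 and C3 carry one hydrogen atom each. The product is an open chain running S2, C3, C1, C5, C8, C4, with sulfur at one end and C4 at the other. No new bond forms between atoms that are apart in the reactant. S2-C3 rises to a double bond, as do C4-C8 and C5-C1. C8-C5 and C1-C3 each drop to a single bond. Sulfur has two neighbours in the reactant and one, C3, in the product. C4 has four neighbours in the reactant and three in the product: the two methyl carbons and C8. All energies are electronic energies in the gas phase; the geometries come from B3LYP-D3(BJ)/def2-SVP and stay the same at both levels; by reaction energy is meant the difference between the reactant and the product, each at its lowest located minimum. The reaction energy of this step is 17.6 kcal/mol at B3LYP-D3(BJ)/def2-SVP, 23.9 kcal/mol at ωB97M-V/def2-TZVP; that is a shift of +6.3 kcal/mol. For this class (290 counted steps), the same change of level shifts the reaction energy by +5.6 kcal/mol in the median, by +3.8 kcal/mol to +7.0 kcal/mol in eight of ten; this step is among those counted and lies inside that span. For a further step in this class, its reaction energy at B3LYP-D3(BJ)/def2-SVP plus 5.6 kcal/mol stands for the one at ωB97M-V/def2-TZVP, give or take 1.8 kcal/mol, as far as that span reaches from the median; the margin is on the shift between the two levels alone, not on how accurate either level is. For this step the rule yields 17.6 kcal/mol plus 5.6 kcal/mol, that is 23.2 kcal/mol, against 23.9 kcal/mol at ωB97M-V/def2-TZVP; the two values lie 0.7 kcal/mol apart, inside the margin.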